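`CCC(=O)[N:7]=[S@:8](C)[C:6](C)(C)[CH3:2]`

The bonds to be made and broken are H2-N7, which forms, and H2-C2 and C6-S8, which break, in the reaction `CCC(=O)[N:7]=[S@:8](C)[C:6](C)(C)[CH3:2]>>CCC(=O)[NH:7][S:8]C.C[C:6](C)=[CH2:2]`. The step drawn here, read from left to right, is a syn elimination of a sulfilimine over five centres, the nitrogen taking the beta hydrogen, giving an alkene and a sulfenamide. The reactant is a single molecule, with its sulfur atom S8 drawn as a stereocentre. S8 carries a methyl group, the tertiary carbon C6, and N7 through a double bond. N7 also bears a propanoyl group, attached through the carbonyl carbon. C6 is the central carbon of a tert-butyl group; C2 is one of its three methyl carbons, and H2 is one of the three hydrogens on C2. Along the bonds of the reactant, the path from H2 to N7 runs through C2, C6 and S8. Two molecules result. In the alkene, C2-C6 rises to a double bond, with C2 now a methylene end and C6 bearing the two remaining methyl groups. In the sulfenamide, N7 now bears the former H2 and is joined to S8 by a bond drawn single, and S8 bears only N7 and the methyl group. In this class one molecule passes through the saddle point; its barriers here are measured from the reactant at its lowest located minimum, at B3LYP-D3(BJ)/def2-SVP, on that level's own geometries and harmonic frequencies, the gas ideal at 1 atm, 298.15 K. A free energy of activation holds more than the electronic barrier: the changes in zero-point energy and thermal enthalpy, and the entropy change times minus the temperature. This step has an electronic barrier of 20.6 kcal/mol; in free energy it stands at 15.8 kcal/mol: a correction of -4.8 kcal/mol. -1.1 kcal/mol is the entropy term by itself: translation and nearly all rotation of the single molecule carry through to the saddle point unchanged. Four in five corrections among 95 counted steps of this class fall between -4.2 kcal/mol and -3.1 kcal/mol; the median is -3.6 kcal/mol; the step told here lies under that range. On a further step of the class take 3.6 kcal/mol off the electronic barrier and keep a margin of 0.6 kcal/mol: that held in at least four of five counted steps. On this step the rule predicts 17.0 kcal/mol, the calculation finds 15.8 kcal/mol, 1.2 kcal/mol away, outside the margin. This step's electronic barrier is better taken from ωB97M-V/def2-TZVP, which on the same geometries gives 32.5 kcal/mol.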